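Start at the ring of `O=[S@@:1]1[O:5][CH2:6][CH:4]=[CH:9][C@H:7]1c1ncco1`. It has six members as drawn: S1, O5, C6, C4, C9 and C7. S1 carries a doubly bonded oxygen outside the ring and is bonded to O5 and C7. C7 bears one hydrogen and an oxazole ring, joined through the carbon that stands between that ring's nitrogen and oxygen. O5 links S1 to the methylene carbon C6. C4 and C9 share the one carbon-carbon double bond of the six-membered ring.

Which bonds change between the two sides? The step is `O=[S@@:1]1[O:5][CH2:6][CH:4]=[CH:9][C@H:7]1c1ncco1>>O=[S:1]=[O:5].c1coc(/[CH:7]=[CH:9]\[CH:4]=[CH2:6])n1`. C7-S1 breaks, and C6-O5 breaks in the same step. O5 stays on S1, and O5-S1 rises to a double bond. C7-C9 rises to a double bond, C4-C6 rises to a double bond, and C9-C4 drops to a single bond, so the four carbons end as an open chain with the oxazole ring on C7. The step drawn here, read from left to right, is a retro-hetero-Diels-Alder loss of sulfur dioxide from a sultine to a diene.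

Where do the structures for the energies come from? The saddle point and the minima on both sides were optimised at B3LYP-D3(BJ)/def2-SVP. At the saddle point the reacting atoms form a ring of six atoms, and the shape is endo. The level here is B3LYP-D3(BJ)/def2-SVP in the gas phase and the kind of energy electronic energy, save where another is named; a barrier is measured from the reactant at its lowest located minimum.

How high is the barrier on these structures, and what energy separates the two sides? The calculation finds a barrier in electronic energy above the reactant at its lowest located minimum at B3LYP-D3(BJ)/def2-SVP in the gas phase that comes to 17.8 kcal/mol. For the step as a whole it yields an 8.3 kcal/mol reaction energy in electronic energy between the separate, relaxed molecules of the two sides at B3LYP-D3(BJ)/def2-SVP in the gas phase.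

What do single points on those same structures give? Take B3LYP/6-31G(d) next. Its single points return a barrier in electronic energy above the reactant at its lowest located minimum at B3LYP/6-31G(d)//B3LYP-D3(BJ)/def2-SVP in the gas phase that comes to 18.4 kcal/mol. Across the step they give a -1.1 kcal/mol reaction energy in electronic energy between the separate, relaxed molecules of the two sides at B3LYP/6-31G(d)//B3LYP-D3(BJ)/def2-SVP in the gas phase. In electronic energy in the gas phase, the change from B3LYP-D3(BJ)/def2-SVP to B3LYP/6-31G(d)//B3LYP-D3(BJ)/def2-SVP moves the barrier, counted from the reactant at its lowest located minimum, by 0.6 kcal/mol, which counts as about the same.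

What does the one remaining level make of the saddle point and of the step? Its single points return a barrier in electronic energy above the reactant at its lowest located minimum at M06-2X/6-31G(d)//B3LYP-D3(BJ)/def2-SVP in the gas phase that comes to 28.6 kcal/mol. Across the step they give a 14.0 kcal/mol reaction energy in electronic energy between the separate, relaxed molecules of the two sides at M06-2X/6-31G(d)//B3LYP-D3(BJ)/def2-SVP in the gas phase. In electronic energy in the gas phase, the change from B3LYP-D3(BJ)/def2-SVP to M06-2X/6-31G(d)//B3LYP-D3(BJ)/def2-SVP raises the barrier, counted from the reactant at its lowest located minimum, by 10.8 kcal/mol. Outside that comparison, ωB97M-V/def2-TZVP, which benchmarks usually find more accurate, gives this step a barrier of 25.7 kcal/mol and a reaction energy of +3.9 kcal/mol on the same geometries.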